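How high is the barrier when this ring folds? We put the molecule on the board: `CCOC(=O)C1=C(O)C[C@@H](c2ccccc2)N([C@H](O)[C@H:5](C)[N:2]2[CH2:3][CH2:8][N:1]([CH3:4])[CH2:7][CH2:6]2)[C@@H]1c1ccccc1`

We read the ring first. N1-C7 and C7-C6 lead to N2, then N2-C3 and C3-C8 lead back to N1 through C8-N1, closing a piperazine. The moving part is the chain C6-C7-N1-C8-C3-N2. C4 is a methyl group on N1. N2 carries C5, a carbon with its own methyl group, and C5 joins a carbon bearing a hydroxyl group. That carbon sits on the nitrogen of a second ring, with phenyl groups on the carbons beside the nitrogen, and with an enol hydroxyl and an ethyl ester further round.

Both energies and geometries were produced by a neural network potential named OrbMol v2. We now name the event on the board.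

The step is a piperazine ring moving out of its chair. Which way do C4 and C5 point from the ring at the start? The chair is the one in which C4 on N1 is equatorial and C5 on N2 is equatorial. What shape waits at the far end of the step? The two minima are a chair and a twist-boat. Does the pucker deepen along the path? In the chair the ring's puckering amplitude is 0.58 Å, at the saddle point 0.61 Å, in the twist-boat 0.72 Å. And does N2 stay pyramidal, or does it open out? The angle sum at N2 goes from about 340° in the chair to 353° at the saddle point and to about 350° in the twist-boat. How much does the climb cost?

The zero is the first minimum, in gas-phase electronic energy. The path crosses a saddle point 12.8 kcal/mol above the start. The barrier comes from one initial conformer. The step ends 9.8 kcal/mol above its start, and the twist-boat sits behind a barrier of 3.0 kcal/mol for the way back.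

The potential was built to copy ωB97M-V with def2-TZVPD. Our walk stops at the twist-boat.

The inverted chair lies beyond this step and was not calculated.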